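What can be read off the drawing before any number is asked for? The reactant `C[c:9]1[n:1][nH][c:8](C)[c:6]1O` is a five-membered ring with two neighbouring nitrogens. C8 and C9 each bear a methyl group. C6 stands between them and bears the hydroxyl group. N1 is joined to C9 on one side and to the nitrogen that carries a hydrogen on the other, and that nitrogen is joined to C8. In the product `C[C:9]1=[C:6](O)[C:8]2(C)N[N:1]12` the new bond C8-N1 forms across the ring. C8, N1 and the nitrogen with the hydrogen then make a three-membered ring, while C8, C6, C9 and N1 make a four-membered one. C8 ends with four single bonds, one of them to its methyl group. In the drawing, the double bond of the four-membered ring lies between C6 and C9.

What would one expect from this alone? The forecaster reasoned that the stabilization of the five-membered ring would have to be given up entirely. It reasoned that two small fused rings would be a poor return, and that nothing in the product would compensate. The forecaster concluded that the product should lie well above the reactant, so the barrier should be very high. The forecaster inferred that the transition state should look like the product, with the new bond largely made. The forecaster held that ring collapse and bond formation would be a single motion, so that no intermediate should appear.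

Before any of this is tested, the terms have to be fixed. On energies, unless something else is named, an energy here is an electronic energy at B3LYP-D3(BJ)/def2-SVP in the gas phase, and a barrier is counted from the minimum at the reactant end of the path. On bonding, the bond orders are of Wiberg's kind, in the IAO basis.

Where do C8 and N1 stand at the start of the stretch, and what has been paid there? The calculation finds that 3% into the stretch of the path in which the bonds change, the electronic energy at B3LYP-D3(BJ)/def2-SVP in the gas phase stands at 106.6 kcal/mol above the minimum at the reactant end of the path; C8-N1 is 2.00 Å long (bond order 0.23).

How high is the top? The calculation gives a barrier of 109.4 kcal/mol in electronic energy above the minimum at the reactant end of the path at B3LYP-D3(BJ)/def2-SVP in the gas phase, and beside it a barrier of 103.9 kcal/mol in electronic energy above the minimum at the reactant end of the path at ωB97M-V/def2-TZVP//B3LYP-D3(BJ)/def2-SVP in the gas phase. On the height, the blind forecast of 68.0 kcal/mol for the barrier in electronic energy above the minimum at the reactant end of the path at B3LYP-D3(BJ)/def2-SVP in the gas phase came out 41.4 kcal/mol too low.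

Where on the path does that top lie? By the calculation, the transition state comes at 20% of the stretch of the path in which the bonds change. On its position, the blind forecast that the transition state would be late does not hold: judged by how far the bond changes have come, the transition state is early.

What remains to be looked at is the product end, again through the distance between C8 and N1 and the energy that goes with it. There the calculation finds that 91% into the stretch of the path in which the bonds change, the electronic energy at B3LYP-D3(BJ)/def2-SVP in the gas phase stands at 90.9 kcal/mol above the minimum at the reactant end of the path; C8-N1 is 1.59 Å long (bond order 0.88).

Does anything interrupt the passage between those points? On the course of the path, the blind forecast that the path would run in one stage holds: along the path the bonds change in one stage.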